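`O=[C:3]=[CH:1]Cl.Fc1cc(F)cc([CH:5]=[O:8])c1`

The reacting atoms sit in two small groups, each with its substituents in plain view. In the ketene, C1 bears one chlorine and one hydrogen and is doubly bonded to C3, which carries a second double bond to an unlabelled oxygen. In the aldehyde, C5 bears one hydrogen, is doubly bonded to O8 and is attached to a benzene ring. That ring has fluorine on the two positions meta to C5, and hydrogen on the two ortho positions and the para position. The labelled reaction is `O=[C:3]=[CH:1]Cl.Fc1cc(F)cc([CH:5]=[O:8])c1>>O=[C:3]1[C@H:1](Cl)[C@@H:5](c2cc(F)cc(F)c2)[O:8]1`.

The step drawn here, read from left to right, is a [2+2] cycloaddition of a ketene with a carbonyl compound to a beta-lactone.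

Reading the labels across the arrow, two bonds form. C1-C5 joins the chlorine-bearing carbon of the ketene to the carbonyl carbon of the aldehyde. C3-O8 joins the central carbon of the ketene to the aldehyde oxygen. C1-C3 drops to a single bond, and C5-O8 drops to a single bond. The unlabelled oxygen stays doubly bonded to C3, and the chlorine and the fluorinated ring stay on the carbons that bore them in the reactants. New in the product is a four-membered ring of C3, C1, C5 and O8, in that order around the ring. C3 now bears the ring oxygen O8 and the carbonyl oxygen, C1 keeps its chlorine and hydrogen between two ring carbons, and C5 holds its hydrogen and the fluorinated ring beside O8. C1 and C5 are both stereocentres in the product as drawn.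

Both barriers are electronic energies in the gas phase, counted from the separated molecules, on geometries from B3LYP-D3(BJ)/def2-SVP.

From M06-2X/def2-TZVP to ωB97M-V/def2-TZVP this step's barrier goes from 16.7 kcal/mol to 16.6 kcal/mol: by -0.1 kcal/mol.

Of its class 357 steps are computed alike: for them that move has a median of -0.9 kcal/mol, and eight of ten lie between -1.3 kcal/mol and 0.0 kcal/mol: this step lies inside that span.

In eight of ten or more of these steps the class's median, added to the barrier at M06-2X/def2-TZVP, gave the barrier at ωB97M-V/def2-TZVP to within 0.9 kcal/mol: on a next step of the class computed alike allow for that much.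

Held against this step: the sum, 15.8 kcal/mol, lies 0.8 kcal/mol from the barrier at ωB97M-V/def2-TZVP, 16.6 kcal/mol: inside the allowance.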